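On the left of `C[C@@H](O[Si](C)(C)C)[CH:9]=[O+:3][BH3-:4]>>C[C@@H](O[Si](C)(C)C)[CH2:9][O:3][BH2:4]`, C9 carries one hydrogen of its own, and the carbon next to it bears a methyl group and a trimethylsilyloxy group.

The step drawn here, read from left to right, is a hydride shift from boron to carbon in the Lewis adduct of a borane and a carbonyl compound.

What is the molecule on the left? It is an aldehyde with a borane bound at its oxygen. The aldehyde carbon C9 is joined to O3 by a double bond, and O3 is joined to B4. O3 bears a formal positive charge and B4 a formal negative charge. B4 bears three hydrogens, and H4 is one of them.

What is the molecule on the right? It is again a single molecule, now neutral at every atom. C9 has become a methylene carbon, with the former H4 beside its own hydrogen, and B4 bears two hydrogens.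

Which bonds differ between the two sides? One bond is new: H4-C9 forms. One bond is gone: B4-H4 breaks. In the same step, C9-O3 drops to a single bond.

How does the count of bonds at the two reacting atoms compare across the arrow? B4 has four bonded neighbours on the left and three on the right. C9 has three bonded neighbours on the left and four on the right.

Geometries, harmonic frequencies and energies are all computed at B3LYP-D3(BJ)/def2-SVP in the gas phase; the class is one in which one molecule becomes another; the two reaction energies told here are taken between the reactant and the product, each at its lowest located minimum, as the product side's energy less the reactant side's; each species counts as an ideal gas at 1 atm, 298.15 K. The electronic reaction energy of this step, -40.4 kcal/mol, becomes -38.1 kcal/mol in free energy: the correction amounts to +2.3 kcal/mol. Leaving the class aside and counting all 14,077 computed steps in which one molecule becomes another, none larger than 26 non-hydrogen atoms, the median correction is 0.0 kcal/mol, four in five from -1.7 kcal/mol to +2.8 kcal/mol; so a step of no known class is estimated by its electronic reaction energy unchanged, with 2.8 kcal/mol as the margin. Within the class, over 253 counted steps, the correction has its median at +2.8 kcal/mol; +1.7 kcal/mol to +3.7 kcal/mol holds four of five; this step lies inside that range. The finer rule puts the reaction energy in free energy of a further step of the class at its electronic reaction energy plus 2.8 kcal/mol, margin 1.1 kcal/mol, as far as that range reaches from the median; the margins told here describe the correction's spread, not the reaction energy's accuracy. This step by the coarser rule: -40.4 kcal/mol unchanged, against -38.1 kcal/mol from the calculation, a gap of 2.3 kcal/mol, inside that rule's margin of 2.8 kcal/mol. With the class known, -40.4 kcal/mol plus 2.8 kcal/mol comes to -37.6 kcal/mol, which leaves 0.5 kcal/mol to the computed -38.1 kcal/mol, inside the class's margin of 1.1 kcal/mol; of the two the class's rule lands nearer.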